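`O=[C:2](OC[C:8](O)=[O:7])[OH:3]`

A: The bonds to be made are C8-O3 and C2-O7; the bond to be given up is C2-O3. The starting molecule is `O=[C:2](OC[C:8](O)=[O:7])[OH:3]`, the product `O=[C:2]1OC[C:8](O)([OH:3])[O:7]1`.

B: Read that from the drawing for me. Where does the hydroxyl oxygen O3 go?

A: O3 begins on the carbonate carbon C2 and ends on the acid carbon C8. The carbonyl oxygen O7 of the acid group takes its place on C2. C8-O7 drops to a single bond. The product as drawn is a ring of five atoms with two hydroxyl groups on C8.

B: And at the saddle point?

A: There the reacting atoms C2, O3, C8 and O7 form a ring of four atoms. The saddle point and the minima on both sides of it were optimised at B3LYP-D3(BJ)/def2-SVP; every other level is a single point on those geometries.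

B: Then the open questions. How high is the barrier at the geometry's own level? What does each other level make of it? Give me the convention before any number.

A: Here energies are given in electronic energy at B3LYP-D3(BJ)/def2-SVP in the gas phase, unless something else is named, and a barrier is counted from the minimum at the reactant end of the path. The climb comes out as a barrier in electronic energy above the minimum at the reactant end of the path at B3LYP-D3(BJ)/def2-SVP in the gas phase that comes to 63.8 kcal/mol. The calculation finds a reaction energy of 9.8 kcal/mol in electronic energy between the minima at the two ends of the path at B3LYP-D3(BJ)/def2-SVP in the gas phase.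

B: Start with the level that differs by the dispersion term alone.

A: That single point yields a barrier in electronic energy above the minimum at the reactant end of the path at B3LYP/def2-SVP//B3LYP-D3(BJ)/def2-SVP in the gas phase that comes to 64.6 kcal/mol. As for the term itself, at B3LYP-D3(BJ)/def2-SVP, in electronic energy, the D3(BJ) dispersion term moves the barrier, counted from the minimum at the reactant end of the path, by 0.8 kcal/mol, which counts as about the same.

B: Next level, please.

A: For this one the result is a barrier in electronic energy above the minimum at the reactant end of the path at M06-2X/def2-TZVP//B3LYP-D3(BJ)/def2-SVP in the gas phase that comes to 66.1 kcal/mol. Set against B3LYP-D3(BJ)/def2-SVP, M06-2X/def2-TZVP//B3LYP-D3(BJ)/def2-SVP raises the barrier, counted from the minimum at the reactant end of the path, by 2.3 kcal/mol, both in electronic energy in the gas phase. With it comes a reaction energy of 6.6 kcal/mol in electronic energy between the minima at the two ends of the path at M06-2X/def2-TZVP//B3LYP-D3(BJ)/def2-SVP in the gas phase.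

B: And the remaining level?

A: It returns a barrier in electronic energy above the minimum at the reactant end of the path at ωB97M-V/def2-TZVP//B3LYP-D3(BJ)/def2-SVP in the gas phase that comes to 62.4 kcal/mol, and beside it stands a reaction energy of 6.5 kcal/mol in electronic energy between the minima at the two ends of the path at ωB97M-V/def2-TZVP//B3LYP-D3(BJ)/def2-SVP in the gas phase. Set against B3LYP-D3(BJ)/def2-SVP, ωB97M-V/def2-TZVP//B3LYP-D3(BJ)/def2-SVP lowers the barrier, counted from the minimum at the reactant end of the path, by 1.4 kcal/mol, both in electronic energy in the gas phase.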